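`CC[N:8]([CH:2]=[O:7])[Si:6](C)(C)C`

Three groups sit on N8 in the step `CC[N:8]([CH:2]=[O:7])[Si:6](C)(C)C>>CC/[N:8]=[CH:2]/[O:7][Si:6](C)(C)C`: an ethyl group, a trimethylsilyl group bound through Si6, and the formyl carbon C2, which holds one hydrogen and a double bond to O7. As drawn, from left to right, this step is a 1,3-shift of a silyl group from nitrogen to oxygen. The molecule on the left is a formamide whose nitrogen has no hydrogen on it. The molecule on the right is a silyl imidate: N8 has two neighbours, the ethyl group and C2, and C2 holds its hydrogen and O7, which carries the trimethylsilyl group. The one new bond is Si6-O7, and the one lost is Si6-N8. N8-C2 rises to a double bond, and C2-O7 drops to a single bond. In the drawing of the product, the ethyl group and O7 stand on opposite sides of that double bond. Both sides are neutral, open-chain molecules with no formal charge. A reaction energy is the difference between the reactant and the product, each at its lowest located minimum; the energies are electronic, in the gas phase; one set of geometries, optimised at B3LYP-D3(BJ)/def2-SVP, serves both levels. This step's reaction energy is 1.3 kcal/mol at M06-2X/def2-TZVP and 1.9 kcal/mol at ωB97M-V/def2-TZVP; that is a shift of +0.6 kcal/mol. For this class (198 counted steps), the same change of level shifts the reaction energy by +0.9 kcal/mol in the median, by +0.5 kcal/mol to +1.4 kcal/mol in eight of ten; among those counted, this step lies inside that span. With a further step of this class in hand, its reaction energy at M06-2X/def2-TZVP plus 0.9 kcal/mol stands for the one at ωB97M-V/def2-TZVP, allowing 0.5 kcal/mol, as far as that span reaches from the median; that margin is on the change of level alone. This step by the rule: 1.3 kcal/mol plus 0.9 kcal/mol comes to 2.2 kcal/mol; at ωB97M-V/def2-TZVP the calculation gives 1.9 kcal/mol, a gap of 0.3 kcal/mol, inside the margin.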